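The bonds to be made and broken stand in `C/[N:1]=[CH:5]/[O:9][c:3]1ccc(-c2cccc([N+](=O)[O-])c2)cn1>>C[N:1]([CH:5]=[O:9])[c:3]1ccc(-c2cccc([N+](=O)[O-])c2)cn1`: C3-N1 forms and C3-O9 breaks. C3 is a carbon of the six-membered ring, bonded to the ring nitrogen, and the ring carbon opposite C3 carries a nitrophenyl group that stays untouched in this step. On the left, O9 links C3 to C5, a carbon with one hydrogen, and C5 is doubly bonded to N1, which carries the methyl group. On the right, N1 carries the methyl group, C5 and C3, all three by single bonds, and C5 keeps its hydrogen and is doubly bonded to O9.

What becomes of the atoms in between? C3 changes partner from O9 to N1, and O9, C5 and N1 stay joined as a chain. The O9-C5 bond rises to a double bond, and the C5-N1 bond drops to a single bond. The step drawn here, read from left to right, is a Chapman rearrangement.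

Where do the structures of this step come from? The saddle point and the minima on both sides were optimised at B3LYP-D3(BJ)/def2-SVP in gas phase. Every other level here is a single point on those geometries: M06-2X/6-31G(d), ωB97X-D/def2-SVP and ωB97X-D/def2-TZVP.

Two things are open. What does each of these levels do to the barrier of the geometry's own level? And how high is the barrier at each of them? Unless the sentence names something else, read every energy as electronic energy at B3LYP-D3(BJ)/def2-SVP in the gas phase and every barrier as measured from the reactant at its lowest located minimum.

Start with a change of both functional and basis set. Going from B3LYP-D3(BJ)/def2-SVP to M06-2X/6-31G(d)//B3LYP-D3(BJ)/def2-SVP, in electronic energy in the gas phase, raises the barrier, counted from the reactant at its lowest located minimum, by 3.4 kcal/mol.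

Next comes a change of functional alone, with the basis set kept. Going from B3LYP-D3(BJ)/def2-SVP to ωB97X-D/def2-SVP//B3LYP-D3(BJ)/def2-SVP, in electronic energy in the gas phase, moves the barrier, counted from the reactant at its lowest located minimum, by 0.4 kcal/mol: the two values count as about the same.

The remaining level has that same functional with a different basis set, and its shift is again counted from the geometry's own level. Going from B3LYP-D3(BJ)/def2-SVP to ωB97X-D/def2-TZVP//B3LYP-D3(BJ)/def2-SVP, in electronic energy in the gas phase, moves the barrier, counted from the reactant at its lowest located minimum, by 0.2 kcal/mol: the two values count as about the same.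

How high, then, is the saddle point itself? The starting value is a barrier of 38.8 kcal/mol at B3LYP-D3(BJ)/def2-SVP in the gas phase, in electronic energy, above the reactant at its lowest located minimum. In the same order of levels, the single points open with a barrier of 42.2 kcal/mol at M06-2X/6-31G(d)//B3LYP-D3(BJ)/def2-SVP in the gas phase, in electronic energy, above the reactant at its lowest located minimum. The next single point yields a barrier of 39.2 kcal/mol at ωB97X-D/def2-SVP//B3LYP-D3(BJ)/def2-SVP in the gas phase, in electronic energy, above the reactant at its lowest located minimum. The row ends with a barrier of 39.0 kcal/mol at ωB97X-D/def2-TZVP//B3LYP-D3(BJ)/def2-SVP in the gas phase, in electronic energy, above the reactant at its lowest located minimum.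

One question remains: where does the product lie against the reactant? The optimised minima give a reaction energy of -23.8 kcal/mol at B3LYP-D3(BJ)/def2-SVP in the gas phase, in electronic energy, between the reactant and the product, each at its lowest located minimum. The single points, in their order, begin with a reaction energy of -21.2 kcal/mol at M06-2X/6-31G(d)//B3LYP-D3(BJ)/def2-SVP in the gas phase, in electronic energy, between the reactant and the product, each at its lowest located minimum. Then comes a reaction energy of -24.6 kcal/mol at ωB97X-D/def2-SVP//B3LYP-D3(BJ)/def2-SVP in the gas phase, in electronic energy, between the reactant and the product, each at its lowest located minimum. The row closes with a reaction energy of -22.5 kcal/mol at ωB97X-D/def2-TZVP//B3LYP-D3(BJ)/def2-SVP in the gas phase, in electronic energy, between the reactant and the product, each at its lowest located minimum.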